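At the reactant end of the path there is one molecule, and the drawing takes it to two: `COC(=O)C[C:2](C)([CH3:9])[Se@:6](C)=[O:8]>>COC(=O)C[C:2](C)=[CH2:9].C[Se:6][OH:8]`. As drawn, from left to right, this step is a selenoxide syn elimination. Read the left side atom by atom. The methyl ester sits at one end of the chain, and a methylene group joins its carbonyl carbon to C2. C2 carries four groups: that methylene, a methyl group, the methyl carbon C9, and Se6. Se6 is bonded to C2, to a methyl group of its own and to O8, drawn with a double bond. H9 is one of the three hydrogens on C9. H9 stands on C9, O8 stands on Se6, and C9 and Se6 are both bonded to C2.

Now the right side. C2 and C9 are joined by a double bond in the ester, and the ester end of that molecule is drawn as it was. Se6 keeps its methyl group and O8 in the second molecule, and the former H9 now sits on O8. Reading across the arrow, H9-O8 forms, H9-C9 breaks, C2-Se6 breaks, Se6-O8 drops to a single bond, and C9-C2 rises to a double bond. Two things are open here: the height of the climb and the place of the transition state on the path.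

For all that comes, the level is B3LYP-D3(BJ)/def2-SVP in the gas phase, the energies are given in electronic energy and a barrier is counted from the minimum at the reactant end of the path, unless something else is named. Likewise, by bond order is meant the Wiberg bond order in the IAO basis, by charge the IAO charge. The atoms to look at are H9, O8 and C9, along with the bond C2-Se6. Once 3% of the stretch of the path in which the bonds change lies behind, the electronic energy at B3LYP-D3(BJ)/def2-SVP in the gas phase has come to 4.2 kcal/mol above the minimum at the reactant end of the path; H9-O8 measures 1.95 Å (bond order 0.06), H9-C9 measures 1.11 Å (0.88), C2-Se6 measures 2.21 Å (0.71).

Where does the transition state lie? The transition state comes at 49% of the stretch of the path in which the bonds change. How high does it stand? The climb comes out as a 16.6 kcal/mol barrier at B3LYP-D3(BJ)/def2-SVP in the gas phase, in electronic energy, above the minimum at the reactant end of the path. Beside it stands a 24.5 kcal/mol barrier at ωB97M-V/def2-TZVP//B3LYP-D3(BJ)/def2-SVP in the gas phase, in electronic energy, above the minimum at the reactant end of the path. How far have the changing bonds come at that point? Judged by how far the bond changes have come at the transition state, 48% on average (under 40% early, over 60% late), the transition state is central; the per cent of the stretch says where it lies on the way, which is another measure. H9 has one bond to lose and one to gain. At the transition state, H9-O8 and H9-C9 are about equally far along. Along the path the bonds change in one stage.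

Look again at H9, O8, C9 and the bond C2-Se6. Once 76% of the stretch of the path in which the bonds change lies behind, the electronic energy at B3LYP-D3(BJ)/def2-SVP in the gas phase has come to 5.9 kcal/mol above the minimum at the reactant end of the path; H9-O8 measures 0.99 Å (bond order 0.77), H9-C9 measures 1.82 Å (0.10), C2-Se6 measures 2.71 Å (0.14). The path goes on beyond the point at 76% of that stretch: the energy there is still 14.1 kcal/mol above the minimum at the product end of the path. For the step as a whole the calculation gives a -8.2 kcal/mol reaction energy at B3LYP-D3(BJ)/def2-SVP in the gas phase, in electronic energy, between the minima at the two ends of the path.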